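`COC(=O)[c:2]1oc(=O)[cH:5][cH:7][cH:4]1.CO[C:3]#[CH:8]`

What sits on the atoms that react? C2 of the pyrone ring carries the methyl ester group and is bonded to the ring oxygen and to C4. C5, at the other end of the chain C2, C4, C7, C5, bears a hydrogen and stands next to the lactone carbonyl carbon. In the alkyne, C3 carries the methoxy group and C8 carries a hydrogen. The reaction as drawn is `COC(=O)[c:2]1oc(=O)[cH:5][cH:7][cH:4]1.CO[C:3]#[CH:8]>>COC(=O)[C@@:2]12OC(=O)[C@@H:5]([CH:7]=[CH:4]1)[CH:8]=[C:3]2OC`. The step drawn here, read from left to right, is a Diels-Alder reaction of a 2-pyrone with an alkyne. Two new bonds form, C5-C8 and C2-C3. In the drawing C7-C4 rises to a double bond, while C5-C7 and C4-C2 each drop to a single bond, and the triple bond C8-C3 drops to a double bond.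

What might one expect from these structures alone? The forecaster reasoned that the ester and the lactone would make the diene electron-poor. It reasoned that the methoxy group would push electron density onto C8. Nucleophilic C8 should be drawn to electrophilic C5. The forecaster judged C2 and C3 electronically mismatched, so C2-C3 should lag behind C5-C8. One transition state should carry the whole path, and the second bond should finish on the descent with no distinct intermediate. The forecaster argued that the pyrone would have to give up its ring delocalization and that the alkyne would be a stiff partner. It expected a barrier lowered by the polar match. The transition state should be central, with bonding at C5-C8 developed and C2-C3 still incomplete.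

Before any bond is judged, what does its order mean? The bond orders are of Wiberg's kind, in the IAO basis. And what does an energy mean? Barriers are counted from the complex of the two partners; unless something else is named they are given in electronic energy, in the gas phase, at B3LYP-D3(BJ)/def2-SVP.

How far apart do C5 and C8 stand, and C2 and C3, low on the climb? At 2% of the stretch of the path in which the bonds change the electronic energy at B3LYP-D3(BJ)/def2-SVP in the gas phase is 16.7 kcal/mol above the complex of the two partners, with C5-C8 at 2.61 Å (bond order 0.05), C2-C3 at 2.62 Å (0.05).

Where does the transition state lie? The transition state lies at 39% of the stretch of the path in which the bonds change. On the position of that saddle point, the blind forecast that the transition state would be central does not hold: the two forming bonds have made 32% of their change in bond order at the transition state, on average: by that measure (under 40% early, over 60% late) it is early; where it lies on the way, in per cent of the stretch, is another measure.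

How high is the climb to it? The climb comes out as a 28.4 kcal/mol barrier in electronic energy above the complex of the two partners at ωB97M-V/def2-TZVP//B3LYP-D3(BJ)/def2-SVP in the gas phase, beside a 27.1 kcal/mol barrier in electronic energy above the complex of the two partners at B3LYP-D3(BJ)/def2-SVP in the gas phase. The blind forecast of 22.0 kcal/mol for the barrier in electronic energy above the complex of the two partners at B3LYP-D3(BJ)/def2-SVP in the gas phase lies 5.1 kcal/mol under the calculated value.

Do C5-C8 and C2-C3 change one after the other? The blind forecast that C5-C8 would change before C2-C3 along the path does not hold: along the path C5-C8 and C2-C3 change together. For the two forming bonds taken singly, C5-C8 reaches half of its change at 50% of the stretch of the path in which the bonds change, and C2-C3 reaches half of its change at 52% of that stretch. As to the shape of the path, the blind forecast that the path would run in one stage holds: along the path the bonds change in one stage.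

What do C5-C8 and C2-C3 look like beyond the saddle point? At 76% of the stretch of the path in which the bonds change the electronic energy at B3LYP-D3(BJ)/def2-SVP in the gas phase is 1.6 kcal/mol above the complex of the two partners, with C5-C8 at 1.87 Å (bond order 0.79), C2-C3 at 1.85 Å (0.76).

At 76% of that stretch the path is not yet at its end: the energy there lies 35.4 kcal/mol above the minimum at the product end of the path. The calculation gives a reaction energy of -33.8 kcal/mol in electronic energy between the minima at the two ends of the path at B3LYP-D3(BJ)/def2-SVP in the gas phase.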